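Which bonds have to be made, and which broken, in `C/[N+:8]([CH2-:1])=[CH:9]\[C:6](C)=O.c1cc([C:2]#[CH:5])co1>>C[N:8]1[CH2:1][C:2](c2ccoc2)=[CH:5][C@H:9]1[C:6](C)=O`? As drawn, from left to right, this step is a 1,3-dipolar cycloaddition of an azomethine ylide to an alkyne. You make two new bonds, C9-C5 and C1-C2, and no pair of bonded atoms separates outright.

What does each partner bring? In the ylide, look at the chain of three atoms C1, N8 and C9. C1 is a methylene end with a formal negative charge. N8 carries the formal positive charge and a methyl group, and it has a double bond to C9. C9 holds one hydrogen and the acetyl group, whose carbonyl carbon is C6. And the alkyne? Its triple bond joins C2 and C5. C5 is the terminal carbon, with one hydrogen, and C2 bears the furan ring, attached through a ring carbon that has no bond to the ring oxygen.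

What is new in the product? You now have a five-membered ring with one nitrogen in it. C5-C2 is a double bond there, the double bond at N8 is gone, the formal charges are gone too, and C9 is a stereocentre.

Electronic energies in the gas phase, barriers from the separated molecules; both levels on geometries from B3LYP-D3(BJ)/def2-SVP. This step's barrier is 11.2 kcal/mol at B3LYP/def2-SVP and 3.1 kcal/mol at B3LYP-D3(BJ)/def2-SVP: it moves by -8.1 kcal/mol. For that change the class's median is -8.3 kcal/mol over 209 steps computed alike; eight of ten lie between -10.0 kcal/mol and -6.9 kcal/mol; this step lies inside that span. What carries over to a next step computed alike is the barrier at B3LYP/def2-SVP plus the class's median, with an allowance of 1.7 kcal/mol, as an estimate of the barrier at B3LYP-D3(BJ)/def2-SVP: eight of ten or more of the counted steps lay inside. Taken as it is, this step's barrier at B3LYP/def2-SVP misses the one at B3LYP-D3(BJ)/def2-SVP by 8.1 kcal/mol; the sum with the median, 2.9 kcal/mol, is 0.2 kcal/mol off, within the allowance. The 209 steps counted include this step.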